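As drawn in `[H]/N=C(/C)[C:9](=C)/[N+:7](O)=[C-:1]/[H]>>[H]/N=C(/C)[C:9](=C)/[CH:1]=[N:7]/O`, C1 bears one hydrogen, N7 bears a hydroxyl group, and C9 bears a methylidene group and an imine carbon, which carries a methyl group and a nitrogen with one hydrogen. The steps of one class all share one pattern of changing bonds between the same elements; in this step a carbon-carbon bond forms and a carbon-nitrogen bond breaks; the members are steps that start from one molecule, taken from a public data set and computed anew. Membership goes by the changing bonds and by which of them share an atom, not by what else the molecule bears; the largest member has 10 non-hydrogen atoms. The reactant is an open-chain, overall neutral molecule whose reacting atoms lie in the sequence C9, N7, C1. N7 is joined to C9 by a single bond and to C1 by a double bond, and it carries a formal positive charge. C1 carries a formal negative charge and has two bonded neighbours, N7 and its hydrogen. C9 has no bond to C1 in the reactant, and the two atoms are linked through N7 alone. The methylidene double bond on C9 and the imine double bond lie on adjacent carbons. In the step, the new bond C9-C1 forms and the bond C9-N7 breaks. The product is an oxime: C1 now bears C9 and its hydrogen and is doubly bonded to N7, N7 bears the hydroxyl group, and neither atom has a formal charge. Both barriers count from the minimum at the reactant end of the path, at B3LYP-D3(BJ)/def2-SVP in the gas phase, with geometries and harmonic frequencies of that level; in this class one molecule passes through the saddle point. Vibrations keep half a quantum each even at absolute zero: the zero-point energy; its change on the way to the saddle point goes into the barrier. This step has an electronic barrier of 43.2 kcal/mol; with zero-point energy it stands at 41.5 kcal/mol: a correction of -1.7 kcal/mol. -1.7 kcal/mol is the median correction over 135 of the class's steps, and -2.8 kcal/mol to -1.0 kcal/mol holds four in five of them; the step told here lies inside that range. Taking 1.7 kcal/mol off the electronic barrier of each of these steps gave the one with zero-point energy to within 1.1 kcal/mol in at least four cases in five: the margin to keep. On this step the rule predicts 41.5 kcal/mol, the calculation finds 41.5 kcal/mol, 0.0 kcal/mol away, inside the margin.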